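In `C[NH:9][N:7](C)[CH2:2][CH:1]=O>>C[N:7]=[CH2:2].C[NH:9][CH:1]=O` this step has to make N9-C1 and to break C2-C1 and N7-N9. By its class are meant the steps of two public data sets, computed anew, that share its pattern of bonds formed, broken and changed in order between the same elements. The reactant `C[NH:9][N:7](C)[CH2:2][CH:1]=O` is a single open-chain molecule without formal charges, a hydrazine with an aldehyde group at the end of a two-carbon arm. Its reacting atoms run along one chain: N9, N7, C2, C1. N9 bears a methyl group and one hydrogen, and a single bond joins it to N7. N7 has three single bonds, to N9, to a methyl group and to C2, and it bears no hydrogen. C2 is a methylene carbon between N7 and C1. C1 is the aldehyde carbon: it bears one hydrogen and a double bond to oxygen, and its remaining bond goes to C2. N9 and C1 stand at the two ends of the chain and are not bonded as drawn. At the saddle point the reacting atoms N9, N7, C2 and C1 form a ring of four atoms. One molecule gives two. The imine `[CH2:2]=[N:7]C` is new by its double bond: C2-N7 rises to a double bond, with N7 bearing its methyl group and C2 its two hydrogens. The other product, `C[NH:9][CH:1]=O`, is a formamide with a methyl group on nitrogen, and it is new by the bond N9-C1: C1 now bears N9 beside its hydrogen and oxygen, and N9 bears C1 beside its hydrogen and methyl group. The geometries come from B3LYP-D3(BJ)/def2-SVP; the barriers, electronic energies in the gas phase, count from the minimum at the reactant end of the path. This step's barrier reads 61.5 kcal/mol at M06-2X/def2-TZVP and 60.4 kcal/mol at ωB97M-V/def2-TZVP, a move by -1.1 kcal/mol. In its class, 48 steps computed alike, the same change comes to -1.0 kcal/mol in the median and to between -1.9 kcal/mol and 0.0 kcal/mol in eight of ten: this step lies inside that span. The barrier at M06-2X/def2-TZVP with the class's median added came within 1.0 kcal/mol of the barrier at ωB97M-V/def2-TZVP in eight of ten or more of these steps: allow for as much on a next step of the class. For this step too the sum came within the allowance: 60.5 kcal/mol, 0.1 kcal/mol from its barrier at ωB97M-V/def2-TZVP; with nothing added the two barriers lie 1.1 kcal/mol apart; this step is one of the 48 steps counted.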